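Take a look at the step on the board: `C/[N:3]=[C:6](\O)[C@@H:1](C)[CH2:5]O>>C[N:3](/[C:6](O)=[CH:1]/C)[CH2:5]O`.

At first sight the forecaster thought of a shift of the hydroxymethyl carbon C5 from C1 over to N3 across C6. What can you read off the drawing yourself? In the reactant C5 sits on C1 and N3 is doubly bonded to C6. In the product C5 sits on N3 and the double bond lies between C6 and C1. C1-C5 breaks and C5-N3 forms. C6-N3 drops to a single bond and C1-C6 rises to a double bond. At the transition state the reacting atoms C1, C6, N3 and C5 form a ring of four atoms.

How hard should that be? The forecaster reasoned that a concerted shift of this kind would be intrinsically difficult. It reasoned that a saturated carbon would have to hold on to both ends of a three-atom unit at once. The forecaster argued that orbital considerations would also speak against a suprafacial path.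

What might ease the way? The forecaster thought that polarization would help. It reasoned that the hydroxyl on C5 could donate into an electron-poor migrating carbon. The forecaster pictured a hydroxymethyl cation held over a delocalized anion, which it mistakenly took to span N3, C6 and the hydroxyl oxygen of C6; such an anion would span N3, C6 and C1. It concluded that this ionic character would lower the cost of the shift but leave the step difficult, and it guessed a barrier from that balance.

And the geometry? The forecaster pictured C5 hovering over C6 at roughly equal distances from C1 and N3. It expected both partial bonds to be long. It expected the breaking C1-C5 to be a little longer than the forming C5-N3 because of the longer intrinsic carbon-carbon distance. The forecaster assumed that reactant and product would be of comparable stability and that the transition state would lie close to the middle of the path.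

Now open the calculation. What follows is electronic energy at ωB97M-V/def2-TZVP on geometries from B3LYP-D3(BJ)/def2-SVP in the gas phase wherever nothing else is named, with each barrier counted from the minimum at the reactant end of the path.

How high is the climb? In the calculation, with the saddle point and the minima on both sides kept as optimised at B3LYP-D3(BJ)/def2-SVP, the barrier in electronic energy above the minimum at the reactant end of the path in the gas phase comes to 89.1 kcal/mol at B3LYP-D3(BJ)/def2-SVP, 96.9 kcal/mol at M06-2X/def2-TZVP and 96.3 kcal/mol at ωB97M-V/def2-TZVP. The blind forecast of 52.0 kcal/mol for the barrier in electronic energy above the minimum at the reactant end of the path at ωB97M-V/def2-TZVP//B3LYP-D3(BJ)/def2-SVP in the gas phase lies 44.3 kcal/mol under the calculated value. The two ends of the path are separated by a reaction energy of 15.2 kcal/mol in electronic energy between the minima at the two ends of the path at ωB97M-V/def2-TZVP//B3LYP-D3(BJ)/def2-SVP in the gas phase. At this level the product lies further above the reactant than the forecaster's guess of comparable stability suggested.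

Next, the bond that breaks. The path opens with C1-C5 measuring 1.54 Å at the reactant end of the path and reaches C1-C5 measuring 2.58 Å at the transition state. The forecast of 2.15 Å for C1-C5 is 0.43 Å shorter than the calculated value.

Then the new bond. The path closes with C5-N3 measuring 1.45 Å at the product end of the path, and the saddle point has C5-N3 measuring 2.27 Å at the transition state. The forecast of 2.05 Å for C5-N3 is 0.22 Å shorter than the calculated value.

Now look at the electrons. Charges are IAO charges and bond orders are Wiberg bond orders in the IAO basis, at B3LYP-D3(BJ)/def2-SVP. The optimised saddle point has a C5-N3 bond order of 0.36 at the transition state and a C1-C5 bond order of 0.26. Within the ring you also find a C1-C6 bond order of 1.40 and a C6-N3 bond order of 1.39.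

What about the atoms? Take the migrating carbon: the path opens with C5 with a charge of -0.01 e at the reactant end of the path and moves on to C5 with a charge of 0.06 e at the transition state. The carbon it leaves goes from C1 with a charge of -0.13 e at the reactant end of the path to C1 with a charge of -0.29 e at the transition state. The nitrogen goes from N3 with a charge of -0.35 e at the reactant end of the path to N3 with a charge of -0.42 e at the transition state.

How do the bonds run along the path? Along the path the bonds change in one stage, and along the path C1-C5 changes before C5-N3. At the saddle point, C1-C5 is further along than C5-N3 at the transition state. In numbers, C5-N3 stands at 36% of its change in bond order at the transition state, and C1-C5 stands at 74% of its change in bond order. On average the two forming and breaking bonds stand at 55% of their change in bond order. The computed structure also carries a synchronicity of 0.65 at the transition state.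

Where does that put the saddle point on the path? The blind forecast that the transition state would be central holds: this is a central transition state.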